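Student: In `c1csc([C:5]#[N+:1][O-:4])c1.COC(=O)[CH:7]=[CH2:9]>>COC(=O)[C@H:7]1[C:5](c2cccs2)=[N:1][O:4][CH2:9]1`, what happens to the bonds, which partner gives electrons, and how high is the climb?

Tutor: Begin with the frontier orbitals, and for those the two molecules need names: partner A is `[O-:4][N+:1]#[C:5]c1cccs1`, which bears N1, O4 and C5, and partner B is `[CH2:9]=[CH:7]C(=O)OC`, which bears C7 and C9. The calculation places the HOMO of partner A at -6.3 eV at B3LYP-D3(BJ)/def2-SVP and the LUMO of partner A at -1.7 eV at B3LYP-D3(BJ)/def2-SVP. Beside them stand the HOMO of partner B at -7.6 eV at B3LYP-D3(BJ)/def2-SVP and the LUMO of partner B at -1.4 eV at B3LYP-D3(BJ)/def2-SVP. Each filled orbital can pair with the empty orbital of the other molecule, and that makes two gaps to compare. The gap from the HOMO of partner A to the LUMO of partner B at B3LYP-D3(BJ)/def2-SVP, 4.9 eV, is smaller than the gap from the HOMO of partner B to the LUMO of partner A at B3LYP-D3(BJ)/def2-SVP, 5.9 eV.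

Now read the drawing. As drawn, from left to right, this step is a 1,3-dipolar cycloaddition of a nitrile oxide to an alkene. Two bonds form: C5-C7 and O4-C9. C5 carries the thiophene ring, C7 carries the ester group, and C9 is a methylene end. C7-C9 drops to a single bond, and the triple bond C5-N1 appears as a double bond in the product. The product holds a five-membered ring.

How long are the two new contacts at the saddle point? The optimised structure has 2.25 Å for C5-C7 and 2.15 Å for O4-C9 at the transition state. In the finished ring the computed values are C5-C7 at 1.53 Å at the product end of the path and O4-C9 at 1.45 Å.

How far has each bond come, and has one of them got further than the other? Charges are IAO charges and bond orders are Wiberg bond orders in the IAO basis, at B3LYP-D3(BJ)/def2-SVP. The saddle point shows a C5-C7 bond order of 0.27 at the transition state and an O4-C9 bond order of 0.30. C5-C7 has made 28% of its change in bond order, and O4-C9 has made 31% of its change in bond order. At the transition state, O4-C9 and C5-C7 are about equally far along. Of the bonds present from the start, the same structure has a C5-N1 bond order of 2.03 at the transition state and a C7-C9 bond order of 1.57. What of the path as a whole? The path runs in one stage, and the transition state is early.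

Back to your question on electrons: what do the atoms of the new bonds carry? On partner A, the path opens with a charge of -0.35 e on O4 at the reactant end of the path, and the saddle point has a charge of -0.29 e on O4 at the transition state. On partner B, the corresponding pair is a charge of -0.19 e on C7 at the reactant end of the path and a charge of -0.22 e on C7 at the transition state.

How high is the climb to this saddle point? Here the level is ωB97M-V/def2-TZVP//B3LYP-D3(BJ)/def2-SVP in the gas phase, energies are told in free energy (low modes after Grimme, 1 M) and a barrier is measured from the separated molecules, save where something else is named. The calculation gives a 23.1 kcal/mol barrier at ωB97M-V/def2-TZVP//B3LYP-D3(BJ)/def2-SVP in the gas phase, in free energy (low modes after Grimme, 1 M), above the separated molecules. And where does the step end? It closes the ring with a reaction energy of -31.8 kcal/mol at ωB97M-V/def2-TZVP//B3LYP-D3(BJ)/def2-SVP in the gas phase, in free energy (low modes after Grimme, 1 M), between the separate, relaxed molecules of the two sides.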